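Read the drawing first and believe nothing else yet: `O=C[C:7]1=[CH:8][CH2:4][S:5](=O)(=O)[CH2:1][CH:6]=[CH:9]1>>O=C/[C:7]([CH:8]=[CH2:4])=[CH:9]/[CH:6]=[CH2:1].O=[S:5]=O`. S5 carries two oxygens and sits in a seven-membered ring between two methylene carbons, C4 and C1. C4 is bonded to C8, C8 is doubly bonded to C7, and C7 bears the aldehyde group. C1 is bonded to C6, C6 is doubly bonded to C9, and neither of these two carries a group. As drawn, from left to right, this step is a cheletropic loss of sulfur dioxide from a 2,7-dihydrothiepine 1,1-dioxide to a hexa-1,3,5-triene whose middle double bond is cis along the chain. The two bonds C4-S5 and C1-S5 break, and S5 leaves with both oxygens. C4-C8 rises to a double bond, C7-C9 rises to a double bond and C6-C1 rises to a double bond. C8-C7 drops to a single bond and C9-C6 drops to a single bond.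

The forecaster reasoned that the two breaking bonds would differ. Stretching C4-S5 should build negative character on C4, and that charge could spread through C8 and C7 onto the aldehyde oxygen. C1 should get much less help from its side of the ring, so the forecaster concluded that C4-S5 would change before C1-S5. The forecaster expected a single stage through one transition state, with no intermediate. It thought the transition state would be central on the path. The barrier should pay for breaking a carbon-sulfur bond, and the forecaster reasoned that the stable leaving unit and the aldehyde group would lower that cost.

Test all of this against the calculation. Unless something else is named, an energy here is an electronic energy at B3LYP-D3(BJ)/def2-SVP in the gas phase, and a barrier is counted from the minimum at the reactant end of the path. Bond orders are Wiberg bond orders in the IAO basis. Where do C4-S5 and C1-S5 stand partway up the climb? 27% into the stretch of the path in which the bonds change, the electronic energy at B3LYP-D3(BJ)/def2-SVP in the gas phase stands at 15.2 kcal/mol above the minimum at the reactant end of the path; C4-S5 is 2.20 Å long (bond order 0.46), C1-S5 is 2.09 Å long (0.54). Where does the transition state lie? The transition state lies at 49% of the stretch of the path in which the bonds change. Judged by the bonds, the blind forecast that the transition state would be central does not hold: the two breaking bonds have made 67% of their change in bond order at the transition state, on average: by that measure (under 40% early, over 60% late) it is late; where it lies on the way, in per cent of the stretch, is another measure. Do C4-S5 and C1-S5 really break one after the other? The blind forecast that C4-S5 would change before C1-S5 along the path does not hold: along the path C4-S5 and C1-S5 change together. And where does each stand at the transition state? C4-S5 and C1-S5 are about equally far along at the transition state. Does an intermediate interrupt the path? The blind forecast that the path would run in one stage holds: the path runs in one stage.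

How high is the top of the climb? The calculation gives a barrier in electronic energy above the minimum at the reactant end of the path at ωB97M-V/def2-TZVP//B3LYP-D3(BJ)/def2-SVP in the gas phase that comes to 37.9 kcal/mol. Beside it stands a barrier in electronic energy above the minimum at the reactant end of the path at B3LYP-D3(BJ)/def2-SVP in the gas phase that comes to 20.7 kcal/mol. The blind forecast of 31.0 kcal/mol for the barrier in electronic energy above the minimum at the reactant end of the path at B3LYP-D3(BJ)/def2-SVP in the gas phase came out 10.3 kcal/mol too high.

And C4-S5 and C1-S5 at the close of the stretch? 100% into the stretch of the path in which the bonds change, the electronic energy at B3LYP-D3(BJ)/def2-SVP in the gas phase stands at 16.9 kcal/mol above the minimum at the reactant end of the path; C4-S5 is 2.89 Å long (bond order 0.05), C1-S5 is 2.81 Å long (0.06). At 100% of that stretch the path is not yet at its end: the energy there lies 3.3 kcal/mol above the minimum at the product end of the path. Next comes a reaction energy of 13.6 kcal/mol in electronic energy between the minima at the two ends of the path at B3LYP-D3(BJ)/def2-SVP in the gas phase. This step's reaction energy is better taken from ωB97M-V/def2-TZVP, which on the same geometries gives +24.3 kcal/mol.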